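Question: what is meant by the barrier of the rearrangement `C/[CH:5]=[CH:6]/[CH2:1][CH2:7]/[CH:9]=[CH:2]/C(F)F>>C[C@@H:5]([CH:6]=[CH2:1])[C@@H:2](C(F)F)[CH:9]=[CH2:7]`, and which numbers may be quoted for it?

Read the structures as drawn. C5 carries a methyl group and C2 carries a difluoromethyl group; C1 and C7 are the two methylene carbons in the middle of the chain. C5-C2 forms and C1-C7 breaks. C5-C6 and C9-C2 each drop to a single bond, while C6-C1 and C7-C9 each rise to a double bond. At the transition state the reacting atoms form a ring of six atoms, a chair.

The forecaster reasoned that both substituents could take equatorial-like places in the chair. It reasoned that the methyl group would change the barrier only slightly. The difluoromethyl group was expected to pull electron density from C2 and so to weaken the developing bond, which should raise the barrier somewhat above that of an unsubstituted diene. For the reaction energy, the forecaster argued that trading two internal alkenes for two terminal ones should cost stabilisation, and that the product should therefore lie above the reactant.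

A convention comes before any energy: what follows is electronic energy at ωB97M-V/def2-TZVP on geometries from B3LYP-D3(BJ)/def2-SVP in the gas phase wherever nothing else is named, with each barrier counted from the reactant at its lowest located minimum. The saddle point then shows a barrier in electronic energy above the reactant at its lowest located minimum at ωB97M-V/def2-TZVP//B3LYP-D3(BJ)/def2-SVP in the gas phase that comes to 39.6 kcal/mol. The blind forecast of 35.0 kcal/mol for the barrier in electronic energy above the reactant at its lowest located minimum at ωB97M-V/def2-TZVP//B3LYP-D3(BJ)/def2-SVP in the gas phase came out 4.6 kcal/mol too low. The two ends of the step are separated by a 2.1 kcal/mol reaction energy in electronic energy between the separate, relaxed molecules of the two sides at ωB97M-V/def2-TZVP//B3LYP-D3(BJ)/def2-SVP in the gas phase. On this second quantity, the blind forecast of 5.0 kcal/mol for the reaction energy in electronic energy between the separate, relaxed molecules of the two sides at ωB97M-V/def2-TZVP//B3LYP-D3(BJ)/def2-SVP in the gas phase came out 2.9 kcal/mol too high.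

Now the kind of energy. With vibrations included at their lowest level, one obtains a barrier in electronic energy with zero-point energy above the reactant at its lowest located minimum at ωB97M-V/def2-TZVP//B3LYP-D3(BJ)/def2-SVP in the gas phase that comes to 38.6 kcal/mol. The enthalpy of activation is the difference in heat content between the transition state and the reactant, thermal contributions included. For this step, going from electronic energy to enthalpy at B3LYP-D3(BJ)/def2-SVP in the gas phase lowers the barrier, counted from the reactant at its lowest located minimum, by 1.7 kcal/mol. Turning to free energy, going from electronic energy to free energy (harmonic, 1 atm) at B3LYP-D3(BJ)/def2-SVP in the gas phase moves the barrier, counted from the reactant at its lowest located minimum, by 0.7 kcal/mol, which counts as about the same. With the other treatment of the low modes and the other standard state, the calculation yields a barrier in free energy (low modes after Grimme, 1 M) above the reactant at its lowest located minimum at ωB97M-V/def2-TZVP//B3LYP-D3(BJ)/def2-SVP in the gas phase that comes to 39.8 kcal/mol.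

Finally the starting point of the count. Following the path back from the saddle point leads to a barrier in electronic energy above the minimum at the reactant end of the path at ωB97M-V/def2-TZVP//B3LYP-D3(BJ)/def2-SVP in the gas phase that comes to 39.6 kcal/mol.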